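The opening step sets the alkyne `[CH:7]#[C:4]C` beside the alkane `[CH3:11][CH2:2][CH3:10]`, and what changes are four bonds to hydrogen: in step 1 C4-H10 and C7-H2 form and C10-H10 and C2-H2 break. With labels the two reactants are written `C[C:4]#[CH:7]` and `[CH3:10][CH2:2][CH3:11]`. C4 is the inner carbon of the triple bond and bears the methyl group. C7 is the terminal carbon of the triple bond and bears one hydrogen. In propane C2 is the middle carbon, C10 and C11 are the two methyl carbons, and H2 and H10 sit on the neighbours C2 and C10. The alkane gives up two hydrogens from adjacent carbons, and each carbon of the triple bond takes one. What that leaves behind is read off the product side: `C[CH:4]=[CH2:7]` and `[CH3:11][CH:2]=[CH2:10]`, in plain form `C=CC` and `C=CC`. On the former alkyne C4 bears the former H10 and C7 bears the former H2, and the triple bond of the reactant is drawn as a double bond. On the former alkane C2-C10 rises to a double bond, and C11 keeps its three hydrogens, H11 among them. Propane has no multiple bond and propyne has one triple bond; on the product side each molecule has one double bond. Both products are propene, and only the labels tell them apart. At the saddle point the reacting atoms C4, H10, C10, C2, H2 and C7 form a ring of six atoms. How long are the four changing bonds in that ring? The optimised structure has 1.45 Å for C4-H10 and 1.35 Å for C7-H2 and 1.30 Å for C10-H10 and 1.36 Å for C2-H2 at the saddle point of step 1. How far has each bond come in bond order? By bond order is meant the Wiberg bond order in the IAO basis, by charge the IAO charge, at B3LYP-D3(BJ)/def2-SVP on the data set's geometries. The two new bonds show a bond order of 0.37 for C4-H10 at the saddle point of step 1 and a bond order of 0.47 for C7-H2. The two breaking bonds show a bond order of 0.56 for C10-H10 and a bond order of 0.47 for C2-H2. The two carbon-carbon bonds of the ring carry a bond order of 1.29 for C2-C10 and a bond order of 2.31 for C4-C7. What does this step cost in energy? At B3LYP-D3/TZVP in the gas phase, all energies are electronic energies, without zero-point or thermal corrections; a barrier counts from the side before its step, each molecule optimised on its own. Energies: the RGD1 data set's own, at B3LYP-D3/TZVP; bond orders and charges: ours, at B3LYP-D3(BJ)/def2-SVP on its geometries; the set tied each saddle point to its reaction by a trained classifier and reports no path followed from any of them at a DFT level. The calculation finds a barrier of 46.4 kcal/mol for step 1. With it comes a reaction energy of -10.9 kcal/mol for step 1. The way back has a reverse barrier of 57.4 kcal/mol for step 1.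

The second step has both propene molecules as its reactant side, and the labels now have to be taken into it. One atom, one label, from the first structure to the last: that is our bookkeeping. Among like atoms of a molecule the calculations do not say which one carries a label on. By these labels the propene `C[CH:4]=[CH2:7]` has its double bond between C4 and C7. The propene `[CH3:11][CH:2]=[CH2:10]` has its double bond between C2 and C10 and, next to it, the methyl carbon C11 with H11. In step 2 C7-H11 and C4-C10 form and C11-H11 breaks. One carbon-carbon bond and one carbon-hydrogen bond are new, and one carbon-hydrogen bond is lost. The product is a single molecule, `C=CCC(C)C`, with labels `C[CH:4]([CH3:7])[CH2:10][CH:2]=[CH2:11]`. In it C4 is bonded to C10 and is the branching carbon, with two methyl groups, one hydrogen and the methylene carbon C10 around it. One of these methyl groups is C7, which bears the former H11 beside the former H2. C4-C7 drops to a single bond, C10-C2 drops to a single bond, and C2-C11 rises to a double bond. The double bond of the product lies between C2 and the terminal carbon C11. The reactant side has two double bonds in two molecules; the product has one double bond in one molecule. The carbon backbone of the product counts five carbons, C11, C2, C10, C4 and C7, and the unlabelled methyl group on C4 is the branch. At the saddle point the reacting atoms C7, H11, C11, C2, C10 and C4 form a ring of six atoms. That ring has 1.41 Å for C7-H11 and 2.20 Å for C4-C10 and 1.38 Å for C11-H11 at the saddle point of step 2. In bond order the two new bonds stand at a bond order of 0.45 for C7-H11 and a bond order of 0.41 for C4-C10, and the breaking bond at a bond order of 0.47 for C11-H11. The three carbon-carbon bonds of the ring carry a bond order of 1.36 for C2-C11, a bond order of 1.52 for C10-C2 and a bond order of 1.41 for C4-C7. What does this step cost? Computed for it is a barrier of 34.6 kcal/mol for step 2. The step comes with a reaction energy of -21.1 kcal/mol for step 2. The way back has a reverse barrier of 55.7 kcal/mol for step 2. From the first structure to the last, by the labels: C4-H10, C7-H2, C7-H11 and C4-C10 are there at the end and were not at the start; C10-H10, C2-H2 and C11-H11 were there at the start and are not at the end.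

What does the energy profile look like when the two steps are laid end to end? Each step is an entry of its own in the data set; we have joined them: one entry's product side is the next entry's reactant side, and its energies in the two entries agree within 0.05 kcal/mol. Whether a molecule would take this road, the numbers do not say. On the top of the profile: the highest point of this chain is the saddle point of step 1, 46.4 kcal/mol above the starting molecules. On the two barriers: judged by electronic energy, step 1 is the slowest step of this chain: its barrier, 46.4 kcal/mol, is the largest, and it is also the largest rise to any later saddle point. For the second saddle point the bookkeeping is this: the saddle point of step 2 lies 23.7 kcal/mol above the starting molecules: the products of step 1 lie 10.9 kcal/mol below the starting molecules, and step 2's barrier of 34.6 kcal/mol comes on top of that. As for the last structure, this chain ends 32.0 kcal/mol below the starting molecules.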